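`C[SiH:5](C)[O:3]/[C:1](C(F)(F)F)=[CH:9]\[C:8](c1ccco1)=[O:7]`

Start with what sits around the reacting atoms. C1 carries the trifluoromethyl group and the oxygen O3, and O3 carries the dimethylsilyl group through Si5. C8 carries the furyl ring and the carbonyl oxygen O7. Between them stands C9, a carbon with one hydrogen, joined to C1 by the drawn double bond.

The step as drawn is `C[SiH:5](C)[O:3]/[C:1](C(F)(F)F)=[CH:9]\[C:8](c1ccco1)=[O:7]>>C[SiH:5](C)[O:7]/[C:8](c1ccco1)=[CH:9]\[C:1](C(F)(F)F)=[O:3]`.

The step drawn here, read from left to right, is a 1,5-shift of a silyl group between the two oxygens of a silyl enol ether of a 1,3-dicarbonyl compound.

On paper, O7-Si5 forms and O3-Si5 breaks. C1-O3 rises to a double bond, as does C8-C9. O7-C8 drops to a single bond, as does C9-C1. The furyl ring and the trifluoromethyl group change places in the sense that each ends up on the other kind of carbon: the silyl ether carbon becomes C8, and the carbonyl carbon becomes C1.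

The forecaster reasoned that the double bond kept O3 and O7 on the same side, close enough for silicon to bridge them. It reasoned that silicon would tolerate five neighbours during the transfer, and that this would ease the shift. On the two ends of the step, the forecaster thought the trifluoromethyl group would make O3 the poorer partner for silicon. The forecaster expected a stronger silicon-oxygen bond at O7 and a push-pull chain in the product. The forecaster judged that the new trifluoromethyl ketone would cost something, but that the product side should still be slightly favoured.

Unless something else is named, an energy here is an electronic energy at ωB97M-V/def2-TZVP on geometries from B3LYP-D3(BJ)/def2-SVP in the gas phase, and a barrier is counted from the reactant at its lowest located minimum.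

The calculation gives a barrier of 9.4 kcal/mol in electronic energy above the reactant at its lowest located minimum at ωB97M-V/def2-TZVP//B3LYP-D3(BJ)/def2-SVP in the gas phase.

The blind forecast of 18.0 kcal/mol for the barrier in electronic energy above the reactant at its lowest located minimum at ωB97M-V/def2-TZVP//B3LYP-D3(BJ)/def2-SVP in the gas phase came out 8.6 kcal/mol too high.

Now the other kinds of energy for the same saddle point. The first correction brings a barrier of 9.4 kcal/mol in electronic energy with zero-point energy above the reactant at its lowest located minimum at ωB97M-V/def2-TZVP//B3LYP-D3(BJ)/def2-SVP in the gas phase. Next comes a barrier of 8.8 kcal/mol in enthalpy above the reactant at its lowest located minimum at ωB97M-V/def2-TZVP//B3LYP-D3(BJ)/def2-SVP in the gas phase. The thermal picture then gives a barrier of 10.4 kcal/mol in free energy (harmonic, 1 atm) above the reactant at its lowest located minimum at ωB97M-V/def2-TZVP//B3LYP-D3(BJ)/def2-SVP in the gas phase.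

A standard state is the reference pressure or concentration at which the free energy of each species is counted. Changing that reference gives a barrier of 10.4 kcal/mol in free energy (harmonic, 1 M) above the reactant at its lowest located minimum at ωB97M-V/def2-TZVP//B3LYP-D3(BJ)/def2-SVP in the gas phase. Treating the low modes separately gives a barrier of 10.2 kcal/mol in free energy (low modes after Grimme, 1 atm) above the reactant at its lowest located minimum at ωB97M-V/def2-TZVP//B3LYP-D3(BJ)/def2-SVP in the gas phase, and the other reference then gives a barrier of 10.2 kcal/mol in free energy (low modes after Grimme, 1 M) above the reactant at its lowest located minimum at ωB97M-V/def2-TZVP//B3LYP-D3(BJ)/def2-SVP in the gas phase.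

Next, the choice of method on unchanged structures. On the geometries optimised at B3LYP-D3(BJ)/def2-SVP, the saddle point's and those of the minima on both sides, the barrier in electronic energy above the reactant at its lowest located minimum in the gas phase comes to 8.6 kcal/mol at B3LYP-D3(BJ)/def2-SVP, 9.5 kcal/mol at B3LYP-D3(BJ)/def2-TZVP, 11.0 kcal/mol at M06-2X/def2-TZVP, 10.4 kcal/mol at ωB97X-D/def2-TZVP and 9.4 kcal/mol at ωB97M-V/def2-TZVP. Taken one at a time, set against B3LYP-D3(BJ)/def2-SVP, B3LYP-D3(BJ)/def2-TZVP//B3LYP-D3(BJ)/def2-SVP moves the barrier, counted from the reactant at its lowest located minimum, by 0.9 kcal/mol, which counts as about the same, both in electronic energy in the gas phase. In the same comparison, set against B3LYP-D3(BJ)/def2-SVP, M06-2X/def2-TZVP//B3LYP-D3(BJ)/def2-SVP raises the barrier, counted from the reactant at its lowest located minimum, by 2.4 kcal/mol, both in electronic energy in the gas phase. Likewise, set against B3LYP-D3(BJ)/def2-SVP, ωB97X-D/def2-TZVP//B3LYP-D3(BJ)/def2-SVP raises the barrier, counted from the reactant at its lowest located minimum, by 1.8 kcal/mol, both in electronic energy in the gas phase.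

Solvent comes last. Here going from the gas phase to a conductor-like polarizable continuum model of toluene at B3LYP-D3(BJ)/def2-SVP, in electronic energy, moves the barrier, counted from the reactant at its lowest located minimum, by 0.1 kcal/mol, which counts as about the same. Then going from the gas phase to the SMD (solvation model based on density) continuum model of toluene at B3LYP-D3(BJ)/def2-SVP, in electronic energy, moves the barrier, counted from the reactant at its lowest located minimum, by 0.2 kcal/mol, which counts as about the same. For the remaining pair, going from the gas phase to a conductor-like polarizable continuum model of acetonitrile at B3LYP-D3(BJ)/def2-SVP, in electronic energy, moves the barrier, counted from the reactant at its lowest located minimum, by 0.2 kcal/mol, which counts as about the same, and going from the gas phase to the SMD (solvation model based on density) continuum model of acetonitrile at B3LYP-D3(BJ)/def2-SVP, in electronic energy, moves the barrier, counted from the reactant at its lowest located minimum, by 0.5 kcal/mol, which counts as about the same.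

The step ends at the silyl ether on O7. The calculation reports a reaction energy in electronic energy between the minima at the two ends of the path at B3LYP-D3(BJ)/def2-SVP in the gas phase that comes to 0.2 kcal/mol. The step shows a reaction energy in electronic energy between the minima at the two ends of the path at ωB97M-V/def2-TZVP//B3LYP-D3(BJ)/def2-SVP in the gas phase that comes to 1.3 kcal/mol. The two sides also have a reaction energy in electronic energy between the separate, relaxed molecules of the two sides at ωB97M-V/def2-TZVP//B3LYP-D3(BJ)/def2-SVP in the gas phase that comes to 1.3 kcal/mol.

The blind forecast of -3.0 kcal/mol for the reaction energy in electronic energy between the separate, relaxed molecules of the two sides at ωB97M-V/def2-TZVP//B3LYP-D3(BJ)/def2-SVP in the gas phase came out 4.3 kcal/mol too low.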